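Exam question: trace the step `CC[N+:7](=[CH2:3])[B-:1](F)(F)[CH2:4]/[CH:6]=[CH:8]/C>>CC[N:7]([CH2:3][C@@H:8](C)[CH:6]=[CH2:4])[B:1](F)F` from the reactant end of its path to the product end.

Answer: at the reactant end stands `CC[N+:7](=[CH2:3])[B-:1](F)(F)[CH2:4]/[CH:6]=[CH:8]/C`, an open chain with no ring in it. N7 carries an ethyl group, is double-bonded to the methylene carbon C3 and is single-bonded to B1. B1 carries two fluorines and C4. N7 has the formal positive charge and B1 the formal negative charge. C4 is a methylene group joined to C6, C6 is double-bonded to C8, and C8 bears a methyl group and one hydrogen. The chain from C3 through N7, B1, C4 and C6 to C8 counts six atoms, so its two ends belong to one molecule.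

The drawn product is `CC[N:7]([CH2:3][C@@H:8](C)[CH:6]=[CH2:4])[B:1](F)F`. Comparing the two drawings, C8-C3 forms and C4-B1 breaks. C6-C4 rises to a double bond, while C8-C6 and N7-C3 each drop to a single bond. In the product N7 still carries the ethyl group and B1 the two fluorines, C4 stands as the methylene end of a vinyl group on C8, and neither N7 nor B1 has a formal charge. C8 is drawn as a stereocentre, carrying C3, C6, a methyl group and a hydrogen.

As drawn, from left to right, this step is a transfer of the allyl group from boron to the imine carbon within the adduct of an allylborane with an imine, over a ring of six, giving an aminoborane. Along the path the bonds change in one stage.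

Energies and bond orders now enter. Unless the sentence names something else, read every energy as electronic energy at B3LYP-D3(BJ)/def2-SVP in the gas phase and every barrier as measured from the minimum at the reactant end of the path. The bond orders are of Wiberg's kind, in the IAO basis and the charges are IAO charges.

The atoms to look at are C3 and C8, which the new bond joins, and C4 and B1, which the breaking bond parts. 26% into the stretch of the path in which the bonds change, the electronic energy at B3LYP-D3(BJ)/def2-SVP in the gas phase stands at 4.0 kcal/mol above the minimum at the reactant end of the path; C8-C3 is 2.33 Å long (bond order 0.22), C4-B1 is 1.71 Å long (0.73).

How high is the transition state? The calculation finds a 5.9 kcal/mol barrier at B3LYP-D3(BJ)/def2-SVP in the gas phase, in electronic energy, above the minimum at the reactant end of the path. Beside it stands an 8.7 kcal/mol barrier at ωB97M-V/def2-TZVP//B3LYP-D3(BJ)/def2-SVP in the gas phase, in electronic energy, above the minimum at the reactant end of the path.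

At the transition state the six atoms B1, C4, C6, C8, C3 and N7 form a ring, and they lie roughly as in the chair form of cyclohexane.

Where does the transition state lie? Early or late is judged here by the bond orders: on average the two forming and breaking bonds have come 38% of their way at the transition state (early under 40%, late over 60%), which makes it early; the place on the way, in per cent of the stretch, is a second measure. In per cent of the stretch, where does it stand? 43% of the stretch of the path in which the bonds change lies before the transition state.

Then C3 and C8, C4 and B1 once more, on the side of the product. 98% into the stretch of the path in which the bonds change, the electronic energy at B3LYP-D3(BJ)/def2-SVP in the gas phase stands at 15.6 kcal/mol below the minimum at the reactant end of the path; C8-C3 is 1.57 Å long (bond order 0.94), C4-B1 is 2.53 Å long (0.08). The point at 98% of that stretch is not the path's end: its energy stands 5.8 kcal/mol above the minimum at the product end of the path. The calculation gives a reaction energy of -21.4 kcal/mol at B3LYP-D3(BJ)/def2-SVP in the gas phase, in electronic energy, between the minima at the two ends of the path.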